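Bonds to make and break, from the labels in `[Cl:4][C:7][Cl:9].[CH:5]#[CH:6]>>[Cl:4][C@@:7]1([Cl:9])[CH:5]=[CH:6]1`: C7-C5 and C7-C6 form, and C5-C6 is drawn as a triple bond on the left and a double bond on the right. As drawn, from left to right, this step is an addition of a singlet carbene to an alkyne (a cyclopropene forms). Nothing in the drawing breaks: every atom on the left is still there on the right, and the two molecules end up as one. The carbene partner is dichlorocarbene, `[Cl:4][C:7][Cl:9]`. Its carbon, C7, carries Cl4 and Cl9 and nothing else, so as drawn it has two bonds, with no hydrogen on it and no formal charge anywhere in the molecule. Both chlorines stay on C7 in the drawing of the product, and neither of them bonds to an alkyne carbon: all the new connections run from C7. The alkyne is acetylene, `[CH:5]#[CH:6]`: C5 and C6 are joined to each other by the triple bond, and each bears one hydrogen and no other substituent. The two ends are identical as drawn, and the labels are what tells them apart. C7 has to bond to both of them, one new bond to each, and C5 and C6 stay bonded to each other in the drawing. The reacting atoms are C5, C6 and C7, three carbons from two molecules. What is new in the product, `[Cl:4][C:7]1([Cl:9])[CH:5]=[CH:6]1`, is a three-membered carbon ring: C7 now bears four single bonds, two to chlorine and two into the ring, while C5 and C6 keep their hydrogens and share the ring's double bond. Counted from the complex of the two partners: electronic energies, gas phase, geometries from B3LYP-D3(BJ)/def2-SVP throughout. From the separated molecules this step's barrier at B3LYP-D3(BJ)/def2-SVP reads 1.1 kcal/mol; they first bind to a complex 3.0 kcal/mol below them, and from that complex the barriers here are counted. Keep basis-set superposition in mind: with a double-zeta basis, partners that sit close use each other's basis functions, so the complex and the saddle point both come out a few kcal/mol too low relative to the separated molecules. At B3LYP-D3(BJ)/def2-SVP this step's barrier is 4.1 kcal/mol, at ωB97M-V/def2-TZVP 8.5 kcal/mol: a move by +4.4 kcal/mol. Of its class 111 steps are computed alike: for them that move has a median of +3.5 kcal/mol, and eight of ten lie between +2.4 kcal/mol and +5.5 kcal/mol: this step lies inside that span. For a next step of this class computed alike: add the class's median to the barrier at B3LYP-D3(BJ)/def2-SVP and allow for 2.0 kcal/mol: in eight of ten or more of these steps the sum lay that near the barrier at ωB97M-V/def2-TZVP. For this step too the sum came within the allowance: 7.6 kcal/mol, 0.9 kcal/mol from its barrier at ωB97M-V/def2-TZVP; taken as it is, the barrier at B3LYP-D3(BJ)/def2-SVP misses that at ωB97M-V/def2-TZVP by 4.4 kcal/mol; this step is one of the 111 steps counted.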